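Here is the problem. Take the step `C[N:8]([CH:5]=O)[CH2:3][CH2:7]C>>C[N:8]=[CH2:3].C[CH2:7][CH:5]=O`, in which one amide falls apart into an imine and an aldehyde. How high is the barrier, and what is the reaction energy? Unless something else is named, an energy here is an electronic energy at B3LYP-D3/TZVP in the gas phase, and a barrier is counted from the reactant as the data set optimised it on its own. The energies are the RGD1 data set's own, at B3LYP-D3/TZVP; the set assigned the saddle point to this reaction with a trained classifier and reports no path followed from it at a DFT level; bond orders and charges are ours, at B3LYP-D3(BJ)/def2-SVP on the data set's geometries.

Now the solution, and you begin with the drawn structures. In the reactant `C[N:8]([CH:5]=O)[CH2:3][CH2:7]C`, N8 carries three groups: a methyl group, the formyl carbon C5 and the propyl chain, which is attached through C3. C7 is the next carbon of that chain. Look at the products. In `C[CH2:7][CH:5]=O` the formyl carbon C5 is bonded to C7, so C7-C5 forms. The nitrogen is gone from C5, so N8-C5 breaks. In `C[N:8]=[CH2:3]` C3 has kept N8 and has given up its chain: C3-C7 breaks, and C3-N8 rises to a double bond.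

What ring do the reacting atoms make? Count them: C5, N8, C3, C7. That is a ring of four atoms, in which an ethyl group changes its partner from C3 to C5.

What does that ring look like at the saddle point? The calculation gives C7-C5 at 2.05 Å and C3-C7 at 2.39 Å and N8-C5 at 1.62 Å at the transition state.

How far has each bond come there? For that you need bond orders: charges are IAO charges and bond orders are Wiberg bond orders in the IAO basis, at B3LYP-D3(BJ)/def2-SVP on the data set's geometries. Take the chain bond and the amide bond side by side: the bond order of C3-C7 at the transition state, 0.26, is smaller than that of N8-C5, 0.68. For the new bond the calculation gives a C7-C5 bond order of 0.47 at the transition state, and for the bond that turns into the imine double bond it gives a C3-N8 bond order of 1.43. As shares of each bond's change, C3-C7 has made 75% of its change in bond order, while C7-C5 has made 47% of its change in bond order and N8-C5 has made 44% of its change in bond order. Which bond stands out? At the transition state, C3-C7 is further along than C7-C5, and at the transition state, C3-C7 is further along than N8-C5.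

Where does the saddle point stand between the two sides? On average, the three forming and breaking bonds have made 55% of their change in bond order on average at the transition state, and this is a central transition state. How evenly do the bonds share the change? The calculation gives a synchronicity of 0.82 at the transition state.

C7 sits between two carbons at the saddle point. What charge does it carry there? The calculation gives a charge of -0.38 e on C7 at the transition state, next to a charge of 0.28 e on C5.

Now to what the problem asks. How high is the climb? The calculation gives a 102.0 kcal/mol barrier in electronic energy at B3LYP-D3/TZVP in the gas phase (above the reactant as the data set optimised it on its own). And how do the two sides compare? It gives a 34.7 kcal/mol reaction energy in electronic energy at B3LYP-D3/TZVP in the gas phase (between the molecules of the two sides, each as the data set optimised it on its own). For the way back, imine plus aldehyde to the amide, it gives a reverse barrier of 67.3 kcal/mol in electronic energy at B3LYP-D3/TZVP in the gas phase (above the separate products, each as the data set optimised it on its own).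

In short: a barrier of 102.0 kcal/mol in electronic energy at B3LYP-D3/TZVP in the gas phase (above the reactant as the data set optimised it on its own); a reaction energy of 34.7 kcal/mol in electronic energy at B3LYP-D3/TZVP in the gas phase (between the molecules of the two sides, each as the data set optimised it on its own).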